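Notes to self on a pair of chain fragmentations. Read the drawn structures before anything else. The methyl member is `C[CH:6]([CH2:5][CH:9]=O)[CH2:3]N` and the hydrogen member is `N[CH2:3][CH2:6][CH2:5][CH:9]=O`. In both, C3 bears the amino group, C9 is the aldehyde carbon, and C6 and C5 are the two chain carbons between them. The reaction of the methyl member reads `C[CH:6]([CH2:5][CH:9]=O)[CH2:3]N>>C[CH:6]=[CH2:5].N[CH2:3][CH:9]=O`. Between reactant and products, C3-C9 forms, C3-C6 breaks and C5-C9 breaks. C5-C6 rises to a double bond in the alkene product. The reacting atoms form a ring of four atoms at the saddle point. The one change sits on C6 itself, an atom that gives up a bond: a methyl group in one member, a hydrogen in the other. The aminoaldehyde product `NCC=O` is common to both, and the alkene is `C=CC` or `C=C`.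

What would one expect from the structures alone? The forecaster reasoned that C6 flattens toward an alkene carbon at the saddle point and that an alkyl group there would be stabilising. It reasoned that the substituted alkene product should be the more stable one, and that part of this should be felt at the saddle point. The forecaster thought that extra bulk near C3 would cancel some of the gain. It expected the methyl member to have the lower barrier, by a margin that should be small.

Convention for what follows: energies are given in electronic energy at B3LYP-D3/TZVP in the gas phase, unless something else is named, and a barrier is counted from the reactant as the data set optimised it on its own. The energies are the RGD1 data set's own, at B3LYP-D3/TZVP; the set assigned each saddle point to its reaction with a trained classifier and reports no path followed from any of them at a DFT level; bond orders and charges are ours, at B3LYP-D3(BJ)/def2-SVP on the data set's geometries. On which member: the blind forecast that the methyl member would have the lower barrier holds: the barrier in electronic energy at B3LYP-D3/TZVP in the gas phase (above the reactant as the data set optimised it on its own) for the hydrogen member, 90.5 kcal/mol, is higher than that for the methyl member, 85.3 kcal/mol. As for the size of the gap, the blind forecast of 3.0 kcal/mol for the gap by which the methyl member would lie below the other, both barriers taken in electronic energy at B3LYP-D3/TZVP in the gas phase (above the reactant as the data set optimised it on its own), came out 2.2 kcal/mol too small. Stated once for the notes, the barrier in electronic energy at B3LYP-D3/TZVP in the gas phase (above the reactant as the data set optimised it on its own) of the methyl member lies 5.2 kcal/mol below that of the hydrogen member.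

Now the two saddle points, bond by bond. A word on the measure: the bond orders are of Wiberg's kind, in the IAO basis, at B3LYP-D3(BJ)/def2-SVP on the data set's geometries. The methyl group stands on C6. The bond to ask about next is the breaking one at that carbon: the share of its change in bond order that C3-C6 has made at the transition state of the hydrogen member, 74%, and the share of its change in bond order that C6-C3 has made at the transition state of the methyl member, 75%, are about the same. In length, C3-C6 at the transition state of the hydrogen member, 2.32 Å, and C6-C3 at the transition state of the methyl member, 2.33 Å, are about the same. Next the other breaking bond, at the neighbouring carbon C5: the share of its change in bond order that C5-C9 has made at the transition state of the methyl member, 26%, is smaller than that at the transition state of the hydrogen member, 33%, and C5-C9 at the transition state of the methyl member, 1.65 Å, is shorter than that bond at the transition state of the hydrogen member, 1.70 Å. For the forming bond, the share of its change in bond order that C3-C9 has made at the transition state of the hydrogen member, 54%, and that at the transition state of the methyl member, 58%, are about the same. Its length: C3-C9 at the transition state of the methyl member, 1.91 Å, is shorter than that bond at the transition state of the hydrogen member, 1.95 Å.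

Within each member, at the transition state of the methyl member, C5-C9 is less advanced than C6-C3, and at the transition state of the hydrogen member, C3-C6 is further along than C5-C9. For the forming bond against C5-C9: C3-C9 is further along than C5-C9 at the transition state of the methyl member, and at the transition state of the hydrogen member, C3-C9 is further along than C5-C9. On position, the transition state is central in both members. Finally the product side: the reaction energy in electronic energy at B3LYP-D3/TZVP in the gas phase (between the molecules of the two sides, each as the data set optimised it on its own) for the methyl member, 22.3 kcal/mol, is lower than that for the hydrogen member, 24.2 kcal/mol.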